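At the reactant end of the path, on the left of this arrow, every bond stands as drawn: `CC(C)C/[CH:7]=[CH:8]\[CH2:2][B:3](C)C>>CC(C)C[C@H:7]([B:3](C)C)[CH:8]=[CH2:2]`. Read the left side atom by atom. B3 carries two methyl groups and is bonded to the methylene carbon C2. C2 is joined to C8, C8 is double-bonded to C7, and C7 bears a branched four-carbon chain.

The step drawn here, read from left to right, is a 1,3-borotropic shift of an allylboron compound.

Neither side of the arrow has a ring or a formal charge, and each carbon of the three-carbon unit C2, C8, C7 keeps its hydrogens. On the right, B3 sits on C7, with its two methyl groups still in place, and the double bond lies between C8 and C2 at the end of the chain. C7 then holds four different groups, and the drawing gives it one definite handedness.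

The bookkeeping for a chemist is short. B3-C7 forms and B3-C2 breaks. C2-C8 rises to a double bond and C8-C7 drops to a single bond. The boron thus travels from one end of the three-carbon unit to the other, and the branched chain and the methyl groups go along unchanged.

Two conventions go down before any figure. Throughout, barriers are counted from the minimum at the reactant end of the path; unless something else is named they are given in electronic energy, in the gas phase, at B3LYP-D3(BJ)/def2-SVP. For the bonds, the bond orders are of Wiberg's kind, in the IAO basis. The path runs in two stages through a single transition state, with no minimum between them.

Now follow B3 along the path, with an eye on its two carbons, C7 and C2. What do the bonds from B3 to these two carbons look like on the climb? At 51% of the stretch of the path in which the bonds change the electronic energy at B3LYP-D3(BJ)/def2-SVP in the gas phase is 16.8 kcal/mol above the minimum at the reactant end of the path, with B3-C7 at 1.95 Å (bond order 0.48), B3-C2 at 1.75 Å (0.68).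

Where does the transition state lie? The transition state comes at 58% of the stretch of the path in which the bonds change. How high does it stand? The climb to it comes to a 17.1 kcal/mol barrier in electronic energy above the minimum at the reactant end of the path at B3LYP-D3(BJ)/def2-SVP in the gas phase. Beside it stands a 14.4 kcal/mol barrier in electronic energy above the minimum at the reactant end of the path at ωB97M-V/def2-TZVP//B3LYP-D3(BJ)/def2-SVP in the gas phase. How far along is the transition state by bond order? The two forming and breaking bonds have made 52% of their change in bond order at the transition state, on average: by that measure (under 40% early, over 60% late) it is central; where it lies on the way, in per cent of the stretch, is another measure.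

Past the transition state, the atoms to look at are again B3, C7 and C2. At 99% of the stretch of the path in which the bonds change the electronic energy at B3LYP-D3(BJ)/def2-SVP in the gas phase is 8.2 kcal/mol above the minimum at the reactant end of the path, with B3-C7 at 1.60 Å (bond order 0.92), B3-C2 at 2.58 Å (0.14). The point at 99% of that stretch is not the path's end: its energy stands 3.6 kcal/mol above the minimum at the product end of the path. The step has a reaction energy of 4.6 kcal/mol in electronic energy between the minima at the two ends of the path at B3LYP-D3(BJ)/def2-SVP in the gas phase.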